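The bonds to make and break come straight from the drawing: `CC(=O)[N-:7]/[N+:5](C)=[N:4]/C.CO/[CH:8]=[CH:2]/C>>CO[C@@H:8]1[N:4](C)[N:5](C)[N:7](C(C)=O)[C@H:2]1C`. N4-C8 forms and N7-C2 forms, and nothing is drawn as breaking outright. N4-N5 drops to a single bond, and C8-C2 drops to a single bond. N4 and N5 are the two methyl-bearing nitrogens of the chain, with the positive charge drawn on N5, and N7, which carries the acetyl group, holds the negative charge. On the alkene, C8 carries the methoxy group and C2 carries the methyl group. Joining N4 to C8 and N7 to C2 closes a five-membered ring of three nitrogens and two carbons. As drawn, from left to right, this step is a 1,3-dipolar cycloaddition of an azimine to an alkene.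

The saddle point and the minima on both sides were optimised at B3LYP-D3(BJ)/def2-SVP in the gas phase, and the transition state there has the endo shape. Every other level in this account is a single point on those same structures. Anyone picking a number out of a paper wants to ask two things here. How high is the barrier, and how far does that figure differ from one level to the next? And what happens to the reaction energy?

A word on the bookkeeping: energies are given in electronic energy at B3LYP-D3(BJ)/def2-SVP in the gas phase, unless something else is named, and a barrier is counted from the separated molecules. Shifts come first, each taken from the geometry's own level. Keeping the structures and changing the energy calculation, set against B3LYP-D3(BJ)/def2-SVP, M06-2X/6-31G(d)//B3LYP-D3(BJ)/def2-SVP raises the barrier, counted from the separated molecules, by 2.3 kcal/mol, both in electronic energy in the gas phase. With another basis set on that same method, set against B3LYP-D3(BJ)/def2-SVP, M06-2X/6-311+G(d,p)//B3LYP-D3(BJ)/def2-SVP raises the barrier, counted from the separated molecules, by 4.1 kcal/mol, both in electronic energy in the gas phase. The third single point uses another method and another basis set, and set against B3LYP-D3(BJ)/def2-SVP, ωB97X-D/def2-TZVP//B3LYP-D3(BJ)/def2-SVP raises the barrier, counted from the separated molecules, by 8.4 kcal/mol, both in electronic energy in the gas phase.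

Those are the differences; now the barriers themselves, in the same order. The geometry's own level comes first, with a barrier of 7.1 kcal/mol in electronic energy above the separated molecules at B3LYP-D3(BJ)/def2-SVP in the gas phase. The first of the single points shows a barrier of 9.3 kcal/mol in electronic energy above the separated molecules at M06-2X/6-31G(d)//B3LYP-D3(BJ)/def2-SVP in the gas phase. Its companion with the other basis set shows a barrier of 11.2 kcal/mol in electronic energy above the separated molecules at M06-2X/6-311+G(d,p)//B3LYP-D3(BJ)/def2-SVP in the gas phase. The third single point shows a barrier of 15.4 kcal/mol in electronic energy above the separated molecules at ωB97X-D/def2-TZVP//B3LYP-D3(BJ)/def2-SVP in the gas phase.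

Now the other end of the path: how much energy does the whole step give back once the ring is closed? The geometry's own level has a reaction energy in electronic energy between the separate, relaxed molecules of the two sides at B3LYP-D3(BJ)/def2-SVP in the gas phase that comes to -44.8 kcal/mol. The first single point on the same minima shows a reaction energy in electronic energy between the separate, relaxed molecules of the two sides at M06-2X/6-31G(d)//B3LYP-D3(BJ)/def2-SVP in the gas phase that comes to -51.8 kcal/mol. Its companion with the other basis set shows a reaction energy in electronic energy between the separate, relaxed molecules of the two sides at M06-2X/6-311+G(d,p)//B3LYP-D3(BJ)/def2-SVP in the gas phase that comes to -48.1 kcal/mol. The third single point shows a reaction energy in electronic energy between the separate, relaxed molecules of the two sides at ωB97X-D/def2-TZVP//B3LYP-D3(BJ)/def2-SVP in the gas phase that comes to -44.4 kcal/mol. Endo and exo go by the alkene's methyl group here, and not by its ether group.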